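What does "the barrier" of this step mean, if one saddle point can carry several numbers?

Begin with the drawing, `CC(C)(C)[C:2]1=[CH:7][CH:1]=[CH:8]C1.N#C[C:9]#[C:6]C#N>>CC(C)(C)[C@:2]12C[C@H:8]([CH:1]=[CH:7]1)[C:6](C#N)=[C:9]2C#N`. The tert-butyl group sits on C2, and C8 at the other end of the diene carries a hydrogen. The ring methylene joins C2 to C8, which closes a five-membered ring. Each of C9 and C6 bears a cyano group, and the two are joined by a triple bond. Two bonds form, C2-C9 and C8-C6. C7-C1 rises to a double bond, C2-C7 and C1-C8 each drop to a single bond, and the triple bond C9-C6 drops to a double bond. As drawn, from left to right, this step is a Diels-Alder reaction with an alkyne as the dienophile.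

The forecaster reasoned that the two cyano groups would lower the empty orbital of the dienophile. It thought the ring would pay little to reach its reactive form. The forecaster expected the tert-butyl group on C2 to raise the barrier and to trim the energy released. It reasoned that the same group would partly offset this cost through the filled orbital of the diene. The forecaster reasoned that the reaction should release energy as the new single bonds formed. It expected the bicyclic framework to give some of that back.

To put a height on all this, note that unless something else is named, barriers are counted from the separated molecules and given in electronic energy, in the gas phase, at ωB97M-V/def2-TZVP//B3LYP-D3(BJ)/def2-SVP. The calculation gives a 9.4 kcal/mol barrier at ωB97M-V/def2-TZVP//B3LYP-D3(BJ)/def2-SVP in the gas phase, in electronic energy, above the separated molecules. The blind forecast of 14.0 kcal/mol for the barrier in electronic energy above the separated molecules at ωB97M-V/def2-TZVP//B3LYP-D3(BJ)/def2-SVP in the gas phase came out 4.6 kcal/mol too high.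

A barrier also needs a starting point. Take the complex that the two partners form as that point, and the calculation has a 15.3 kcal/mol barrier at ωB97M-V/def2-TZVP//B3LYP-D3(BJ)/def2-SVP in the gas phase, in electronic energy, above the complex of the two partners.

Now keep the structures and change the method: one set of structures, the saddle point and the minima on both sides as optimised at B3LYP-D3(BJ)/def2-SVP, gives a barrier in electronic energy above the separated molecules in the gas phase of 5.0 kcal/mol at B3LYP-D3(BJ)/def2-SVP, 2.6 kcal/mol at PBE0-D3(BJ)/def2-SVP, 4.3 kcal/mol at PBE0-D3(BJ)/def2-TZVP, 10.8 kcal/mol at ωB97X-D/def2-TZVP and 9.4 kcal/mol at ωB97M-V/def2-TZVP. Step by step, going from B3LYP-D3(BJ)/def2-SVP to PBE0-D3(BJ)/def2-SVP//B3LYP-D3(BJ)/def2-SVP, in electronic energy in the gas phase, lowers the barrier, counted from the separated molecules, by 2.4 kcal/mol. Beside that, going from B3LYP-D3(BJ)/def2-SVP to PBE0-D3(BJ)/def2-TZVP//B3LYP-D3(BJ)/def2-SVP, in electronic energy in the gas phase, moves the barrier, counted from the separated molecules, by 0.7 kcal/mol: the two values count as about the same. Finally, going from B3LYP-D3(BJ)/def2-SVP to ωB97X-D/def2-TZVP//B3LYP-D3(BJ)/def2-SVP, in electronic energy in the gas phase, raises the barrier, counted from the separated molecules, by 5.8 kcal/mol.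

The path ends with a reaction energy of -39.5 kcal/mol at ωB97M-V/def2-TZVP//B3LYP-D3(BJ)/def2-SVP in the gas phase, in electronic energy, between the minima at the two ends of the path. The same minima show a reaction energy of -31.8 kcal/mol at B3LYP-D3(BJ)/def2-SVP in the gas phase, in electronic energy, between the minima at the two ends of the path. The full count has a reaction energy of -45.4 kcal/mol at ωB97M-V/def2-TZVP//B3LYP-D3(BJ)/def2-SVP in the gas phase, in electronic energy, between the separate, relaxed molecules of the two sides. The blind forecast of -32.0 kcal/mol for the reaction energy in electronic energy between the separate, relaxed molecules of the two sides at ωB97M-V/def2-TZVP//B3LYP-D3(BJ)/def2-SVP in the gas phase came out 13.4 kcal/mol too high.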